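`FC(F)(F)[C:2]#[N+:3][O-:7].FC(F)(F)Oc1ccc([C:1]#[N:6])cc1`

A trifluoromethyl group sits on C2 and a para-substituted benzene ring sits on C1 in the reaction as drawn: `FC(F)(F)[C:2]#[N+:3][O-:7].FC(F)(F)Oc1ccc([C:1]#[N:6])cc1>>FC(F)(F)Oc1ccc(-[c:1]2[o:7][n:3][c:2](C(F)(F)F)[n:6]2)cc1`. As drawn, from left to right, this step is a 1,3-dipolar cycloaddition of a nitrile oxide to a nitrile.

Take the left-hand molecule, `[O-:7][N+:3]#[C:2]C(F)(F)F`. Its chain of atoms runs from the trifluoromethyl carbon through C2 to N3 and ends at O7. C2 and N3 are joined by a triple bond, N3 carries the formal plus charge and O7 the formal minus charge. C2 bears the trifluoromethyl group and no hydrogen, and O7 has N3 as its one neighbour.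

The partner, `[N:6]#[C:1]c1ccc(OC(F)(F)F)cc1`, is a benzene ring with two groups para to each other: the cyano group, made up of C1 and N6, and a trifluoromethoxy group, attached to the ring through its oxygen. C1 is bonded to a ring carbon and to N6 by a triple bond. N6 is the end atom of the group and has no substituent. Neither atom bears a formal charge.

Two bonds form between the molecules. C2-N6 forms, joining the carbon of the nitrile oxide to the nitrogen of the cyano group. O7-C1 forms, joining the oxygen of the nitrile oxide to the carbon of the cyano group. C2-N3 is a triple bond on the left of the arrow and a double bond on the right, and the same goes for N6-C1.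

What is new in `FC(F)(F)Oc1ccc(-[c:1]2[n:6][c:2](C(F)(F)F)[n:3][o:7]2)cc1` is a five-membered ring of two carbons, two nitrogens and one oxygen, with no formal charges. C1 now bears the benzene ring with its trifluoromethoxy group, C2 bears the trifluoromethyl group, and N3 and N6 carry no substituent.

The geometries come from B3LYP-D3(BJ)/def2-SVP; the barriers, electronic energies in the gas phase, count from the separated molecules. Between B3LYP-D3(BJ)/def2-SVP and ωB97M-V/def2-TZVP this step's barrier moves by +3.8 kcal/mol: from 9.5 kcal/mol to 13.3 kcal/mol. Among the 32 steps of its class computed alike the median move is +3.8 kcal/mol; between +3.2 kcal/mol and +4.5 kcal/mol lie eight of ten: this step lies inside that span. A next step of this class computed alike: its barrier at B3LYP-D3(BJ)/def2-SVP plus the class's median, give or take 0.7 kcal/mol, is what to expect at ωB97M-V/def2-TZVP: it held in eight of ten or more of these steps. For this step too the sum came within the allowance: 13.3 kcal/mol, 0.0 kcal/mol from its barrier at ωB97M-V/def2-TZVP; without the median added the miss is 3.8 kcal/mol; this step is one of the 32 steps counted.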